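`CC[C:7](=[O:3])[C@:9]([CH3:6])([O-:8])[OH:4]`

Two adjacent carbons, C7 and C9, carry this case. C7 bears an ethyl group and the carbonyl oxygen O3. C9 bears the methyl carbon C6, the hydroxyl oxygen O4 and O8, the oxygen with the formal negative charge. C9 thus has four single bonds, to C7, C6, O4 and O8. The drawn reactant carries one negative charge, and so does the drawn product. The reaction as drawn is `CC[C:7](=[O:3])[C@:9]([CH3:6])([O-:8])[OH:4]>>CC[C@:7]([O-:3])([C:9](=[O:8])[OH:4])[CH3:6]`.

As drawn, from left to right, this step is a 1,2-shift of a carbon group in the hydroxide adduct of an aliphatic 1,2-diketone, the migration step of the benzilic acid rearrangement.

Reading the two sides against each other, C6 moves from C9 to C7: the bond C6-C7 forms and C9-C6 breaks, in the same step. In the drawn product the formal negative charge stands on O3, O8-C9 rises to a double bond and C7-O3 drops to a single bond. O3 and O8 are the two oxygens whose drawn bonds to carbon change, and O4 stays a hydroxyl oxygen on C9 on both sides. C9 then belongs to a carboxylic acid group, and C7 holds the ethyl group, C6, O3 and C9. The height of the barrier and the place of the transition state are matters for the calculation.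

Barriers are counted from the minimum at the reactant end of the path; unless something else is named they are given in electronic energy, in a conductor-like polarizable continuum model of water, at B3LYP-D3(BJ)/ma-def2-SVP (with p functions on hydrogen); the geometries were optimised in that medium too. Charges are IAO charges and bond orders are Wiberg bond orders in the IAO basis. The path has a single stage.

The atom to watch on the path is C6, and in the calculation at 1% of the stretch of the path in which the bonds change the electronic energy at B3LYP-D3(BJ)/ma-def2-SVP (with p functions on hydrogen) in a conductor-like polarizable continuum model of water is 5.4 kcal/mol above the minimum at the reactant end of the path, with C6-C7 at 2.32 Å (bond order 0.04), C9-C6 at 1.58 Å (0.90). Where, on the way of C6 from C9 to C7, does the transition state lie? The transition state lies at 47% of the stretch of the path in which the bonds change. How high is the saddle point for this passage of C6? For the passage of C6 from C9 to C7 the calculation gives a barrier in electronic energy above the minimum at the reactant end of the path at B3LYP-D3(BJ)/ma-def2-SVP (with p functions on hydrogen) in a conductor-like polarizable continuum model of water that comes to 21.2 kcal/mol. Beside it stands a barrier in electronic energy above the minimum at the reactant end of the path at ωB97M-V/def2-TZVP//B3LYP-D3(BJ)/ma-def2-SVP (with p functions on hydrogen) in a conductor-like polarizable continuum model of water that comes to 22.8 kcal/mol. How far have the bond changes at C7 and C9 come at the transition state? Judged by how far the bond changes have come at the transition state, 47% on average (under 40% early, over 60% late), the transition state is central; the per cent of the stretch says where it lies on the way, which is another measure.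

Turning to C6-C7 and C9-C6 once more, at 74% of the stretch of the path in which the bonds change the electronic energy at B3LYP-D3(BJ)/ma-def2-SVP (with p functions on hydrogen) in a conductor-like polarizable continuum model of water is 13.6 kcal/mol above the minimum at the reactant end of the path, with C6-C7 at 1.90 Å (bond order 0.67), C9-C6 at 2.24 Å (0.12). At 74% of that stretch the path is not yet at its end: the energy there lies 18.9 kcal/mol above the minimum at the product end of the path. The step as drawn has a reaction energy of -5.3 kcal/mol in electronic energy between the minima at the two ends of the path at B3LYP-D3(BJ)/ma-def2-SVP (with p functions on hydrogen) in a conductor-like polarizable continuum model of water.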